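What do people mean by "the barrier" of this ring when one saddle point can be quoted as several numbers?

Start with the bonds in the step `C[N:9]1[C:2](=O)[CH2:1][C@:6]1(C)c1ccoc1>>C[N:9]=[C:2]=O.C[C:6](c1ccoc1)=[CH2:1]`: C1-C2 and C6-N9 have to break. Nothing new is joined: C1-C6 rises to a double bond and N9-C2 rises to a double bond. The reactant carries a four-membered ring, and the two products are separate molecules.

The step drawn here, read from left to right, is a [2+2] cycloreversion of a beta-lactam to an alkene and an isocyanate.

How high does the saddle point between these two ends stand? Does that height stay the same from one kind of energy to the next, and how does the end of the step compare with its start? Let us take these in turn, beginning with the convention. What follows is electronic energy at ωB97M-V/def2-TZVP on geometries from B3LYP-D3(BJ)/def2-SVP in the gas phase, with each barrier counted from the reactant at its lowest located minimum, wherever nothing else is named.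

We begin with the bare electronic energy, and the step has a barrier of 49.4 kcal/mol in electronic energy above the reactant at its lowest located minimum at ωB97M-V/def2-TZVP//B3LYP-D3(BJ)/def2-SVP in the gas phase. Now for the vibrations. Zero-point energy is the vibrational energy that a molecule keeps even in its ground state. Once this term is included, the calculation arrives at a barrier of 47.2 kcal/mol in electronic energy with zero-point energy above the reactant at its lowest located minimum at ωB97M-V/def2-TZVP//B3LYP-D3(BJ)/def2-SVP in the gas phase. Enthalpy is the next kind on the way, and here the step shows a barrier of 47.2 kcal/mol in enthalpy above the reactant at its lowest located minimum at ωB97M-V/def2-TZVP//B3LYP-D3(BJ)/def2-SVP in the gas phase. Free energy comes after that, in its harmonic form, with a barrier of 47.3 kcal/mol in free energy (harmonic, 1 atm) above the reactant at its lowest located minimum at ωB97M-V/def2-TZVP//B3LYP-D3(BJ)/def2-SVP in the gas phase. You can also treat the low modes after Grimme, which brings us to a barrier of 47.0 kcal/mol in free energy (low modes after Grimme, 1 atm) above the reactant at its lowest located minimum at ωB97M-V/def2-TZVP//B3LYP-D3(BJ)/def2-SVP in the gas phase.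

The standard state is the last setting to vary. Keeping the harmonic form, the step then has a barrier of 47.3 kcal/mol in free energy (harmonic, 1 M) above the reactant at its lowest located minimum at ωB97M-V/def2-TZVP//B3LYP-D3(BJ)/def2-SVP in the gas phase. With the low modes after Grimme at that standard state, the same saddle point has a barrier of 47.0 kcal/mol in free energy (low modes after Grimme, 1 M) above the reactant at its lowest located minimum at ωB97M-V/def2-TZVP//B3LYP-D3(BJ)/def2-SVP in the gas phase.

Where does the step lead? The step has a reaction energy of 12.8 kcal/mol in electronic energy between the minima at the two ends of the path at ωB97M-V/def2-TZVP//B3LYP-D3(BJ)/def2-SVP in the gas phase. The step also has a reaction energy of 9.8 kcal/mol in electronic energy between the minima at the two ends of the path at B3LYP-D3(BJ)/def2-SVP in the gas phase.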